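`COc1cccc([C:5]2=[C:2](C)[CH2:9][S:4](=O)(=O)[CH2:7]2)c1>>COc1cccc([C:5]([C:2](C)=[CH2:9])=[CH2:7])c1.O=[S:4]=O`

`CO[C:5]1=[C:2](C)[CH2:9][S:4](=O)(=O)[CH2:7]1>>CO[C:5]([C:2](C)=[CH2:9])=[CH2:7].O=[S:4]=O`

The two reactions drawn here belong to one class: read from left to right, each is a cheletropic loss of sulfur dioxide from a 3-sulfolene to a diene.

The single change between the two structures is the group on C5. The 3-methoxyphenyl member carries a benzene ring there, bonded to C5 by a ring carbon, with a methoxy group meta to that bond. The methoxy member carries a methoxy group, its oxygen bonded straight to C5. The rest of the two reactants is the same. Each is a five-membered cyclic sulfone with two oxygens on the sulfur and one carbon-carbon double bond in the ring.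

Going round the ring, the atoms run S4, C9, C2, C5, C7 and back to S4. The ring double bond is C2-C5, C2 bears a methyl group, and C7 and C9 are methylene carbons, each bonded to sulfur.

In both reactions C9-S4 breaks and C7-S4 breaks, and S4 leaves with its two oxygens. C9-C2 rises to a double bond, C5-C7 rises to a double bond, and C2-C5 drops to a single bond.

The changed group sits on C5, which has no bond to S4. C5 stands next to C7, a carbon that gives up its bond to S4, and it is an end of both C5-C7 and C2-C5.

Each reaction gives sulfur dioxide and an open-chain diene with methylene ends at C7 and C9, the methyl group on C2 and the changed group on C5.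

The barriers are given in electronic energy, in the gas phase; each structure is the one optimised at B3LYP-D3(BJ)/def2-SVP, whatever the level of its energy; which barrier is the lower is said only for gaps over 1.0 kcal/mol; a barrier means, for both members, the height above the reactant at its lowest located minimum.

The 3-methoxyphenyl member comes to a barrier of 19.7 kcal/mol at B3LYP-D3(BJ)/def2-SVP, the methoxy member to one of 17.9 kcal/mol: the methoxy member has the lower barrier, by 1.8 kcal/mol.

The 3-methoxyphenyl member's barrier stands at 26.5 kcal/mol and the methoxy member's at 23.3 kcal/mol at B3LYP-D3(BJ)/def2-TZVP, a gap of 3.2 kcal/mol with the methoxy member as the lower.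

Between B3LYP-D3(BJ)/def2-SVP and B3LYP-D3(BJ)/def2-TZVP the two barriers move by +6.8 kcal/mol (the 3-methoxyphenyl member) and +5.4 kcal/mol (the methoxy member); taken as the methoxy member's barrier less the 3-methoxyphenyl member's, the gap is -1.8 kcal/mol at B3LYP-D3(BJ)/def2-SVP and -3.2 kcal/mol at B3LYP-D3(BJ)/def2-TZVP, a move of 1.4 kcal/mol.

For the 397 pairs counted in this class, which 293 reactions make up, the same change of level moves a barrier by 5.1 kcal/mol in the median and a pair's gap by 0.5 kcal/mol, sizes without sign; eight of ten gaps move by 1.2 kcal/mol or less; the order that is called at B3LYP-D3(BJ)/def2-SVP, in 225 pairs, stands at B3LYP-D3(BJ)/def2-TZVP in 183, is turned round in none and is too close to call in 42; this pair is one of those counted.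

When a further pair of the class is taken up, what the gap is at B3LYP-D3(BJ)/def2-SVP serves as the estimate at B3LYP-D3(BJ)/def2-TZVP, and eight of ten stay within 1.2 kcal/mol of that; the barriers themselves move at least twice as far: 5.1 kcal/mol in the median against 0.5 kcal/mol; how true either level is lies outside these numbers.

The gap of this pair moves by 1.4 kcal/mol, which lies beyond the 1.2 kcal/mol that covers eight cases of ten; the pair's order holds: the methoxy member has the lower barrier at B3LYP-D3(BJ)/def2-SVP and at B3LYP-D3(BJ)/def2-TZVP.

How often such an estimate holds was counted on some computed cases of the class; for further cases it may hold less often.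

On the same geometries the more reliable ωB97M-V/def2-TZVP gives barriers of 34.4 kcal/mol for the 3-methoxyphenyl member and 31.4 kcal/mol for the methoxy member.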